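`C[N:7]([Cl:9])[B-:6]1([c:8]2ccncc2)OCCO1`

Look first at boron B6: you find a formal negative charge and four neighbours, namely the pyridyl ring through C8, two ring oxygens and the nitrogen N7. Right beside it, N7 carries a methyl group and the chlorine Cl9. Here is the step as drawn: `C[N:7]([Cl:9])[B-:6]1([c:8]2ccncc2)OCCO1>>C[N:7]([B:6]1OCCO1)[c:8]1ccncc1.[Cl-:9]`. As drawn, from left to right, this step is a shift of carbon from boron to nitrogen with loss of chloride. On the right-hand side, boron has three neighbours, nitrogen holds the pyridyl ring, and chlorine stands alone as chloride. Three bonds change: C8-N7 forms, C8-B6 breaks and N7-Cl9 breaks.

What would you predict from these structures alone? The forecaster reasoned that the migrating carbon acts as the nucleophile. It reasoned that an electron-poor pyridyl ring would therefore raise the barrier. The forecaster expected the ring oxygens to stabilise the borate and make boron less eager to release the carbon. Chloride should leave readily, and the polar medium should stabilise the departing anion. The forecaster also expected an easy geometry for the shift, since nitrogen is directly bonded to boron. For the overall energy, the forecaster reasoned that the new carbon-nitrogen bond would compensate for the lost boron-carbon bond. It expected a trigonal boron stabilised by nitrogen and the two oxygens to help as well. The weak nitrogen-chlorine bond would be lost and a well-solvated chloride released, so the step should run strongly downhill.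

So how high is the barrier? What follows is electronic energy at ωB97M-V/def2-TZVP on geometries from B3LYP-D3(BJ)/ma-def2-SVP (with p functions on hydrogen) in a conductor-like polarizable continuum model of tetrahydrofuran, with each barrier counted from the reactant at its lowest located minimum, wherever nothing else is named; the geometries were optimised in that medium too. The calculation finds a barrier of 23.1 kcal/mol in electronic energy above the reactant at its lowest located minimum at ωB97M-V/def2-TZVP//B3LYP-D3(BJ)/ma-def2-SVP (with p functions on hydrogen) in a conductor-like polarizable continuum model of tetrahydrofuran. The blind forecast of 17.0 kcal/mol for the barrier in electronic energy above the reactant at its lowest located minimum at ωB97M-V/def2-TZVP//B3LYP-D3(BJ)/ma-def2-SVP (with p functions on hydrogen) in a conductor-like polarizable continuum model of tetrahydrofuran lies 6.1 kcal/mol under the calculated value.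

Now take the same saddle point through the kinds of energy. Zero-point energy is the vibrational energy a molecule keeps even in its lowest state. Counting it, you reach a barrier of 22.0 kcal/mol in electronic energy with zero-point energy above the reactant at its lowest located minimum at ωB97M-V/def2-TZVP//B3LYP-D3(BJ)/ma-def2-SVP (with p functions on hydrogen) in a conductor-like polarizable continuum model of tetrahydrofuran. Moving on to enthalpy, you have a barrier of 22.1 kcal/mol in enthalpy above the reactant at its lowest located minimum at ωB97M-V/def2-TZVP//B3LYP-D3(BJ)/ma-def2-SVP (with p functions on hydrogen) in a conductor-like polarizable continuum model of tetrahydrofuran. The next kind brings in a barrier of 22.0 kcal/mol in free energy (harmonic, 1 atm) above the reactant at its lowest located minimum at ωB97M-V/def2-TZVP//B3LYP-D3(BJ)/ma-def2-SVP (with p functions on hydrogen) in a conductor-like polarizable continuum model of tetrahydrofuran. Treat the low modes differently and you see a barrier of 21.8 kcal/mol in free energy (low modes after Grimme, 1 atm) above the reactant at its lowest located minimum at ωB97M-V/def2-TZVP//B3LYP-D3(BJ)/ma-def2-SVP (with p functions on hydrogen) in a conductor-like polarizable continuum model of tetrahydrofuran. And the standard state? Switching it gives you a barrier of 22.0 kcal/mol in free energy (harmonic, 1 M) above the reactant at its lowest located minimum at ωB97M-V/def2-TZVP//B3LYP-D3(BJ)/ma-def2-SVP (with p functions on hydrogen) in a conductor-like polarizable continuum model of tetrahydrofuran. With the low-mode treatment, the same switch gives a barrier of 21.8 kcal/mol in free energy (low modes after Grimme, 1 M) above the reactant at its lowest located minimum at ωB97M-V/def2-TZVP//B3LYP-D3(BJ)/ma-def2-SVP (with p functions on hydrogen) in a conductor-like polarizable continuum model of tetrahydrofuran.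

What do other levels say on the same structures? On the geometries optimised at B3LYP-D3(BJ)/ma-def2-SVP (with p functions on hydrogen), the saddle point's and those of the minima on both sides, the barrier in electronic energy above the reactant at its lowest located minimum in a conductor-like polarizable continuum model of tetrahydrofuran comes to 12.8 kcal/mol at B3LYP-D3(BJ)/ma-def2-SVP (with p functions on hydrogen), 15.5 kcal/mol at B3LYP-D3(BJ)/def2-TZVP, 19.4 kcal/mol at PBE0-D3(BJ)/def2-TZVP, 21.5 kcal/mol at ωB97X-D/def2-TZVP and 23.1 kcal/mol at ωB97M-V/def2-TZVP.

Now the surroundings. Going from the gas phase to a conductor-like polarizable continuum model of tetrahydrofuran at B3LYP-D3(BJ)/ma-def2-SVP (with p functions on hydrogen), both on the geometries optimised in a conductor-like polarizable continuum model of tetrahydrofuran, in electronic energy, lowers the barrier, counted from the reactant at its lowest located minimum, by 6.1 kcal/mol. For the other two continua, going from the gas phase to a conductor-like polarizable continuum model of dichloromethane at B3LYP-D3(BJ)/ma-def2-SVP (with p functions on hydrogen), both on the geometries optimised in a conductor-like polarizable continuum model of tetrahydrofuran, in electronic energy, lowers the barrier, counted from the reactant at its lowest located minimum, by 6.3 kcal/mol, and going from the gas phase to a conductor-like polarizable continuum model of water at B3LYP-D3(BJ)/ma-def2-SVP (with p functions on hydrogen), both on the geometries optimised in a conductor-like polarizable continuum model of tetrahydrofuran, in electronic energy, lowers the barrier, counted from the reactant at its lowest located minimum, by 7.4 kcal/mol.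

Where does the step lead? The path shows a -66.8 kcal/mol reaction energy in electronic energy between the minima at the two ends of the path at ωB97M-V/def2-TZVP//B3LYP-D3(BJ)/ma-def2-SVP (with p functions on hydrogen) in a conductor-like polarizable continuum model of tetrahydrofuran. The same path also carries a -75.9 kcal/mol reaction energy in electronic energy between the minima at the two ends of the path at B3LYP-D3(BJ)/ma-def2-SVP (with p functions on hydrogen) in a conductor-like polarizable continuum model of tetrahydrofuran. The separate molecules show a -62.5 kcal/mol reaction energy in electronic energy between the separate, relaxed molecules of the two sides at ωB97M-V/def2-TZVP//B3LYP-D3(BJ)/ma-def2-SVP (with p functions on hydrogen) in a conductor-like polarizable continuum model of tetrahydrofuran. The blind forecast of -42.0 kcal/mol for the reaction energy in electronic energy between the separate, relaxed molecules of the two sides at ωB97M-V/def2-TZVP//B3LYP-D3(BJ)/ma-def2-SVP (with p functions on hydrogen) in a conductor-like polarizable continuum model of tetrahydrofuran lies 20.5 kcal/mol over the calculated value.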